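`COC(=O)[C@@H]1[C@@H](C(C)=O)[C@H:6]2[N:7]=[N:1][C@:2]1(C)[N:9]=[N:8]2>>COC(=O)[C@@H]1[C@@H](C(C)=O)[CH:6]=[N:7][N:1]=[C:2]1C.[N:8]#[N:9]`

`CC[C@@H]1[C@@H](C(=O)OC)[C@:2]2(C)[N:1]=[N:7][C@H:6]1[N:8]=[N:9]2>>CC[C@@H]1[C@@H](C(=O)OC)[C:2](C)=[N:1][N:7]=[CH:6]1.[N:8]#[N:9]`

The pair shown is made of two reactions of a single class: each time, from left to right as drawn, a retro-Diels-Alder loss of dinitrogen from the bridged adduct of an azine and an alkene or allene.

The acetyl member and the ethyl member differ in one group: an acetyl group in the former, an ethyl group in the latter. On the left-hand side of each reaction stands one bicyclic molecule, in which the bridgehead carbons C2 and C6 are linked by three bridges: N1 and N7 joined by a double bond, N9 and N8 joined by a double bond, and two ring carbons, one of which carries a methyl ester group. C2 also bears a methyl group, C6 a hydrogen. On the right-hand side stand two molecules: a six-membered ring of C2, N1, N7, C6 and the two ring carbons, and dinitrogen, made of N8 and N9. Two bonds are gone, C2-N9 and N8-C6. C2-N1 and C6-N7 each rise to a double bond, N7-N1 drops to a single bond, and N9-N8 rises to a triple bond. The changed group sits on the ring carbon bonded to C6, on both sides of each reaction: next to C6, and separated from C2 by the ring carbon with the ester group.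

Reaction energies are ranked with their signs, the more negative being the lower, and not ranked at 1.0 kcal/mol or less apart; only the level changes; the reaction energies stay electronic and in the gas phase; the same structures, those optimised at B3LYP-D3(BJ)/def2-SVP, are used at both levels; for both members the reaction energy is taken between the separate, relaxed molecules of the two sides, right-hand side less left-hand side.

The acetyl member has a reaction energy of -40.0 kcal/mol at M06-2X/def2-TZVP, the ethyl member one of -37.6 kcal/mol: a difference of 2.4 kcal/mol, and the acetyl member lies lower.

At ωB97M-V/def2-TZVP the reaction energy of the acetyl member is -37.7 kcal/mol and that of the ethyl member -35.5 kcal/mol; the two differ by 2.2 kcal/mol, with the acetyl member the lower.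

The ethyl member's reaction energy less the acetyl member's equals the energy of an exchange on paper, in which the ethyl member's reaction runs forwards and the acetyl member's backwards.

The acetyl member's reaction energy shifts by +2.3 kcal/mol between M06-2X/def2-TZVP and ωB97M-V/def2-TZVP; the ethyl member's shifts by +2.1 kcal/mol; the difference was +2.4 kcal/mol and becomes +2.2 kcal/mol: a change of 0.2 kcal/mol.

From 385 reactions of this class 416 pairs were formed and counted: the median shift of a reaction energy is 2.0 kcal/mol in size, the median change of a difference 0.2 kcal/mol; eight in ten differences change by 0.3 kcal/mol or less; a lower member is named at M06-2X/def2-TZVP in 201 pairs; at ωB97M-V/def2-TZVP that member stays lower in 183, gives way in none, and the call is too close in 18; this pair is one of the pairs counted for the class.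

For a pair of the class that was not counted, the difference at M06-2X/def2-TZVP is kept as the estimate at ωB97M-V/def2-TZVP, with 0.3 kcal/mol either way covering eight cases out of ten; of the 201 ranked pairs the ranking survives in 183; for a single reaction energy the median shift is 2.0 kcal/mol: at least twice a difference's 0.2 kcal/mol; the counts compare one setting with the other and give no verdict on either level.

This pair: a change of 0.2 kcal/mol in the difference, within the 0.3 kcal/mol that covers eight pairs in ten; the acetyl member stays the lower member, at M06-2X/def2-TZVP and at ωB97M-V/def2-TZVP.

How often such an estimate holds was counted on some computed cases of the class; for further cases it may hold less often.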